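Let us write the reaction on the board and read it slowly: `c12c(CC[C@H](C2)[C@H]2CC[C@](C2(C)C)([C:6]#[CH:5])O)cc(O)cc1.c1c(ccc(c1)F)C[N:3]=[N+:7]=[N-:2]>>Fc1ccc(C[n:3]2[n:7][n:2][cH:5][c:6]2[C@@]2(CC[C@@H](C2(C)C)[C@@H]2CCc3c(ccc(O)c3)C2)O)cc1`. We begin with the substrate. C5 is the terminal alkyne carbon and carries one hydrogen. C6 carries a ring carbon that also bears a hydroxyl group. That ring is five-membered. The neighbouring ring carbon has two methyl groups, and the next one along bears a bicyclic unit with a phenol ring. In the azide, N3 carries the methylene group of the fluorobenzyl unit, N7 is the central nitrogen with a formal positive charge, and N2 is the terminal nitrogen with a formal negative charge. The fluorine stands para to that methylene group on the benzene ring.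

Read left to right, the step is a cycloaddition of an azide to a terminal alkyne that gives the 1,5-triazole. We have two new bonds to draw: C5-N2 forms and C6-N3 forms. Those bonds close a new ring through C5, C6, N3, N7 and N2, so the hydroxyl-bearing ring carbon and the fluorobenzyl methylene group end up on neighbouring ring atoms. C5-C6 is drawn as a triple bond on the left, and N3-N7 and N7-N2 as double bonds. Geometries and energies were computed with a neural network potential named OrbMol v2. The potential imitates ωB97M-V/def2-TZVPD. Energies and geometries both carry a correction from a small network trained on related steps at the potential's target DFT level.

Now the open questions. At the saddle point, which of the two new bonds is the shorter? C6-N3 in the transition structure, 2.23 Å, is longer than C5-N2, 2.07 Å. In the product we find C5-N2 measuring 1.35 Å at the product end and a C6-N3 distance of 1.36 Å at the end of the path.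

For the next question we need a definition: GFN2-xTB yielded both the charges and the Wiberg bond orders. What bond orders do the two new contacts carry at the transition state? The transition state has a C5-N2 bond order of 0.31 at the saddle point and a C6-N3 bond order of 0.23. And what of the bonds inside the two reactants? That same structure gives a C5-C6 bond order of 2.57 at the transition state, an N3-N7 bond order of 1.47 and an N7-N2 bond order of 2.05.

Which of the two molecules gives electrons, and which receives them? The substrate has given up electron density at the transition state, and the fluorobenzyl azide has taken up electron density at the saddle point.

That leaves the energies: how high is the step, and where does it finish? Gas-phase electronic energy is meant, measured from the complex of both partners. For this step we have a barrier that comes to 28.6 kcal/mol. On the product side stands a -65.9 kcal/mol reaction energy from one end of the path to the other. The start is one located arrangement of the partners, in one conformer, which need not be the lowest. The drawing leaves out a hydrogen bond from a hydroxyl hydrogen of the substrate to N3, present at the start.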